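`COC(=O)O[CH2:1][C:9](=O)[N:2]=[N+:6]=[N-:5]`

What actually happens when this azide gives off dinitrogen, and how high is the barrier?

Let us begin at the reacting atoms as drawn. The methylene carbon C1 carries the oxygen of a carbonate group on one side and the carbonyl carbon C9 on the other, and C9 bears the azide chain through N2, which runs on to N6 and the end atom N5: `COC(=O)O[CH2:1][C:9](=O)[N:2]=[N+:6]=[N-:5]>>COC(=O)O[CH2:1][N:2]=[C:9]=O.[N:6]#[N:5]`.

Now read the two sides of the arrow atom by atom. On the left, C9 has three neighbours: its oxygen, C1 and N2. On the right, it has two neighbours, its oxygen and N2, and the drawing gives it a double bond to each. N2 has two neighbours on both sides of the arrow, but the pairs differ: C9 and N6 on the left, C9 and C1 on the right. So C1 has moved from C9 to N2, and the carbonate group stays on C1 throughout. The oxygen on C9 stays where it was as well.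

N6 and N5 leave as a separate molecule, and the formal charges drawn on them, plus on N6 and minus on N5, are gone from the products. What remains of the azide is an isocyanate, `COC(=O)OCN=C=O`, and its partner is dinitrogen, `N#N`.

All of this belongs to one step, with one saddle point between the azide and the two products. That saddle point is what your second question is about.

Energies are electronic, at B3LYP-D3(BJ)/def2-SVP; the barrier is counted from the minimum at the reactant end of the path; each number in a solvent rests on single points at the gas-phase geometries and is set against the gas phase; 0.5 kcal/mol or less counts as about the same. For this rearrangement the calculation finds a barrier of 38.3 kcal/mol in the gas phase. In acetonitrile the conductor-like model lowers the barrier by 0.7 kcal/mol and SMD lowers it by 0.1 kcal/mol: the second counts as about the same as in the gas phase. In toluene the conductor-like model lowers the barrier by 0.4 kcal/mol and SMD raises it by 0.1 kcal/mol: both count as about the same as in the gas phase. Between the two solvents in the conductor-like model the barrier differs by 0.3 kcal/mol, which counts as about the same. Charges are IAO charges. The labelled atoms are the methylene carbon C1, the carbonyl carbon C9 and the three azide nitrogens N2, N6 and N5, and at them C1-N2 forms, C1-C9 breaks, N2-N6 breaks, C9-N2 rises to a double bond and N6-N5 rises to a triple bond. Signs aside, the labelled atoms bear 0.40 e less charge at the transition state than at the reactant end of the path. Of every 100 steps computed alike whose labelled atoms bear over 0.10 e less charge, signs aside, at the transition state, acetonitrile in the conductor-like model lowers the barrier in 31, leaves it about the same in 35 and raises it in 34: this step is one of the 31 with the lower barrier; in SMD acetonitrile leaves this step's barrier about the same. B3LYP-D3(BJ)/def2-SVP puts this step's gas-phase barrier too high: on the same geometries ωB97M-V/def2-TZVP gives 31.0 kcal/mol.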